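A: The forecaster thought of one move on seeing `c1cc(ccn1)C[N:3](CC(OC(C)(C)C)=O)Cc1ccc(Cl)cc1.[CH3:6][Br:1]>>CC(C)(C)OC(=O)C[N@@+:3](Cc1ccncc1)(Cc1ccc(Cl)cc1)[CH3:6].[Br-:1]`: N3 would attack C6 from the back and displace bromide.

A: The drawing shows a substitution of halide by a tertiary amine.

B: What did that mean for the height of the barrier?

A: The forecaster reasoned that two neutral molecules would become a charge-separated pair. It argued that nothing around the pair would help the transition state.

B: And the three arms on N3?

A: The ester group on one arm should withdraw some electron density, and the two arylmethyl arms should obstruct the approach. The forecaster judged that the large polarizable framework would ease the growing dipole. It concluded that these effects would roughly cancel.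

B: Does the free energy ask for anything beyond that?

A: It assumed that joining two molecules into one would cost extra free energy on top of the electronic barrier.

B: What about the geometry of the transition state?

A: The forecaster expected C6-Br1 to be stretched beyond its normal length because charge would have to build up for bromide to depart. It reasoned that N3-C6 would be substantially formed at a length above its final bond.

B: Now to the molecule itself. How high is the barrier?

A: The neural network potential OrbMol v2 provided both energies and geometries. In this conversation, the measure is gas-phase free energy (298 K and 1 atm, low modes after Grimme), from the isolated molecules, unless said otherwise. The computation yields a barrier of 38.1 kcal/mol. The blind forecast of 27.0 kcal/mol for the barrier lay 11.1 kcal/mol too low. The barrier is that of a single initial conformer.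

B: What do the two changing bonds look like at the transition state?

A: In the next lines, the charges and the Wiberg bond orders are those of GFN2-xTB. The saddle point carries a bond order of 0.40 for N3-C6 at the saddle point and a bond order of 0.54 for C6-Br1.

B: What are the lengths of the forming bond?

A: The optimised structures have N3-C6 measuring 1.50 Å in the path's last minimum and N3-C6 at 1.93 Å at the saddle point. The guess of 2.05 Å for N3-C6 proved 0.12 Å too long.

B: And the breaking bond?

A: The computed structures show C6-Br1 measuring 1.94 Å in the path's first minimum and C6-Br1 at 2.48 Å at the saddle. The guess of 2.50 Å for C6-Br1 proved 0.02 Å too long. The potential stands in for ωB97M-V/def2-TZVPD.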